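Start with what sits on the reacting atoms as drawn. In `[CH2:6]=[CH:3][C:1](=[CH2:8])S(C)(=O)=O` the methylsulfonyl group stands on C1. C1 carries the methylene end C8, and its neighbour C3 carries the other methylene end, C6. In `[CH2:9]=[C:5](F)C=O` C5 bears both a fluorine and a formyl group, while C9 is a bare methylene end. The step to look at is `CS(=O)(=O)[C:1]([CH:3]=[CH2:6])=[CH2:8].O=C[C:5](F)=[CH2:9]>>CS(=O)(=O)[C:1]1=[CH:3][CH2:6][C@:5](F)(C=O)[CH2:9][CH2:8]1`.

The step drawn here, read from left to right, is a Diels-Alder reaction.

C6-C5 forms, C8-C9 forms, C3-C1 rises to a double bond, C6-C3 drops to a single bond, C1-C8 drops to a single bond and C5-C9 drops to a single bond. The path followed here is exo, with the formyl group as reference, and s-cis.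

The forecaster reasoned that the sulfonyl group would make this diene a poorer partner. The forecaster judged both partners to be electron-poor, and it reasoned that the orbital gap would be relatively large. The forecaster expected a barrier above that of a simple pair of butadiene and acrolein. The forecaster reasoned that pi bonds would give way to sigma bonds in a stable ring, so the reaction energy should be strongly negative. It thought that the substituents and the new quaternary centre would reduce that only slightly.

Now for the height of the climb. The setting, unless another is named: electronic energy, ωB97M-V/def2-TZVP//B3LYP-D3(BJ)/def2-SVP, the gas phase, with a barrier measured from the separated molecules. The calculation gives a barrier of 15.1 kcal/mol in electronic energy above the separated molecules at ωB97M-V/def2-TZVP//B3LYP-D3(BJ)/def2-SVP in the gas phase. The blind forecast of 20.5 kcal/mol for the barrier in electronic energy above the separated molecules at ωB97M-V/def2-TZVP//B3LYP-D3(BJ)/def2-SVP in the gas phase turned out 5.4 kcal/mol too high.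

That number is only the first of several for the same saddle point. Zero-point energy is the vibrational energy that a molecule keeps even at absolute zero. With this term in the count, the saddle point stands at a barrier of 16.6 kcal/mol in electronic energy with zero-point energy above the separated molecules at ωB97M-V/def2-TZVP//B3LYP-D3(BJ)/def2-SVP in the gas phase. Enthalpy is next, with a barrier of 16.0 kcal/mol in enthalpy above the separated molecules at ωB97M-V/def2-TZVP//B3LYP-D3(BJ)/def2-SVP in the gas phase. At B3LYP-D3(BJ)/def2-SVP in the gas phase, enthalpy in place of electronic energy moves the barrier, counted from the separated molecules, by 0.9 kcal/mol: the two values count as about the same.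

Free energy in its harmonic form comes to a barrier of 29.3 kcal/mol in free energy (harmonic, 1 atm) above the separated molecules at ωB97M-V/def2-TZVP//B3LYP-D3(BJ)/def2-SVP in the gas phase. On the geometry's own level, at B3LYP-D3(BJ)/def2-SVP in the gas phase, free energy (harmonic, 1 atm) in place of electronic energy raises the barrier, counted from the separated molecules, by 14.2 kcal/mol. Treating the low modes separately gives a barrier of 30.2 kcal/mol in free energy (low modes after Grimme, 1 atm) above the separated molecules at ωB97M-V/def2-TZVP//B3LYP-D3(BJ)/def2-SVP in the gas phase. The standard state comes last, and for the harmonic treatment it brings a barrier of 27.4 kcal/mol in free energy (harmonic, 1 M) above the separated molecules at ωB97M-V/def2-TZVP//B3LYP-D3(BJ)/def2-SVP in the gas phase. With the low modes handled after Grimme, the same switch leads to a barrier of 28.3 kcal/mol in free energy (low modes after Grimme, 1 M) above the separated molecules at ωB97M-V/def2-TZVP//B3LYP-D3(BJ)/def2-SVP in the gas phase.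

Next, keep the structures and change the method. With the saddle point and the minima on both sides kept as optimised at B3LYP-D3(BJ)/def2-SVP, the barrier in electronic energy above the separated molecules in the gas phase comes to 7.8 kcal/mol at B3LYP-D3(BJ)/def2-SVP, 11.1 kcal/mol at B3LYP-D3(BJ)/def2-TZVP, 12.4 kcal/mol at M06-2X/6-311+G(d,p), 6.0 kcal/mol at PBE0-D3(BJ)/def2-SVP and 15.1 kcal/mol at ωB97M-V/def2-TZVP. Taken one at a time, from B3LYP-D3(BJ)/def2-SVP to B3LYP-D3(BJ)/def2-TZVP//B3LYP-D3(BJ)/def2-SVP the barrier, counted from the separated molecules, rises by 3.3 kcal/mol; both barriers are in electronic energy in the gas phase. In the second comparison, from B3LYP-D3(BJ)/def2-SVP to M06-2X/6-311+G(d,p)//B3LYP-D3(BJ)/def2-SVP the barrier, counted from the separated molecules, rises by 4.6 kcal/mol; both barriers are in electronic energy in the gas phase. In the third, from B3LYP-D3(BJ)/def2-SVP to PBE0-D3(BJ)/def2-SVP//B3LYP-D3(BJ)/def2-SVP the barrier, counted from the separated molecules, falls by 1.8 kcal/mol; both barriers are in electronic energy in the gas phase.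

Past the saddle point, the path leads to the ring. The step closes with a reaction energy of -49.9 kcal/mol in electronic energy between the minima at the two ends of the path at ωB97M-V/def2-TZVP//B3LYP-D3(BJ)/def2-SVP in the gas phase. The geometry's own level has a reaction energy of -45.3 kcal/mol in electronic energy between the minima at the two ends of the path at B3LYP-D3(BJ)/def2-SVP in the gas phase. The calculation also holds a reaction energy of -53.3 kcal/mol in electronic energy between the separate, relaxed molecules of the two sides at ωB97M-V/def2-TZVP//B3LYP-D3(BJ)/def2-SVP in the gas phase. The blind forecast of -36.0 kcal/mol for the reaction energy in electronic energy between the separate, relaxed molecules of the two sides at ωB97M-V/def2-TZVP//B3LYP-D3(BJ)/def2-SVP in the gas phase turned out 17.3 kcal/mol too high.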